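`CO/[CH:2]=[CH:9]/[CH2:4][B:5](OC)OC.FC[CH:8]=[O:6]`

Which bonds form and which break when the two molecules of this step become one? A methoxy group sits on C2, the boron atom B5 with its two methoxy groups sits on C4, and a fluoromethyl group sits on the aldehyde carbon C8, as the reaction shows: `CO/[CH:2]=[CH:9]/[CH2:4][B:5](OC)OC.FC[CH:8]=[O:6]>>CO[C@@H:2]([CH:9]=[CH2:4])[C@@H:8](CF)[O:6][B:5](OC)OC`. As drawn, from left to right, this step is an allylboration of an aldehyde. Two molecules stand on the left. One is a dimethyl boronic ester with an open chain that runs from C2 through C9 to C4. In this chain C2 and C9 share a double bond, with the methoxy group and C4 drawn trans across it, and C4 is a methylene carbon bonded to B5. The other is fluoroacetaldehyde, with its carbonyl group between C8 and O6. One molecule stands on the right, a borate ester. The new bond C2-C8 joins the two carbon skeletons, and the new bond B5-O6 ties boron to the former carbonyl oxygen. C4-B5 breaks. C2-C9 drops to a single bond, C9-C4 rises to a double bond, and O6-C8 drops to a single bond. C2 carries a new vinyl group, made up of C9 and C4, with C4 as its terminal methylene carbon. C2 and C8 are neighbouring stereocentres in the product, each with its configuration drawn. In this class two molecules become one; the geometries, the harmonic frequencies and the energies all come from one level, B3LYP-D3(BJ)/def2-SVP in the gas phase; the two reaction energies told here are taken between the separate, relaxed molecules of the two sides, as the product side's energy less the reactant side's. For this step the calculation gives a reaction energy of -47.2 kcal/mol in electronic energy and of -43.3 kcal/mol with zero-point energy: its correction is +3.9 kcal/mol. The correction is a change in zero-point energy, the energy that every vibration keeps even at absolute zero: two molecules end as one, so free motion has turned into further vibrations, and the product side holds more zero-point energy. Class aside, over 22,029 computed steps in which two molecules become one, none larger than 28 non-hydrogen atoms, the correction has a median of +4.5 kcal/mol, and four in five lie between +3.4 kcal/mol and +5.6 kcal/mol; a step of an unknown class can go by this: add 4.5 kcal/mol to its electronic reaction energy, give or take 1.1 kcal/mol. That margin comes from the classes counted, most of them cycloadditions, and holds less often outside them. The 98 steps counted for this class have their median correction at +4.0 kcal/mol, and four in five of the corrections lie between +3.3 kcal/mol and +4.6 kcal/mol; the step told here stands inside that range. With the class known, add 4.0 kcal/mol to a further step's electronic reaction energy to get the one with zero-point energy, with a margin of 0.7 kcal/mol (how far that range reaches from its median); the margins told here describe the correction's spread, not the reaction energy's accuracy. Worked on this step, the rule by the count of molecules gives -42.7 kcal/mol; computed: -43.3 kcal/mol; 0.6 kcal/mol apart, inside the count's margin of 1.1 kcal/mol. The class's rule yields -47.2 kcal/mol plus 4.0 kcal/mol, that is -43.2 kcal/mol, and leaves 0.1 kcal/mol to the computed -43.3 kcal/mol: inside the class's margin of 0.7 kcal/mol; the nearer estimate is the class's.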